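I start with the drawing: `CC[CH:6]([OH:7])[CH2:2]C.[H]/[N:8]=[N:5]/[H]>>CC[CH:6]=[O:7].C[CH2:2][NH:5][NH2:8]`.

The left molecule is a secondary alcohol. C6 carries the hydroxyl group, with O7 on C6 and H7 on O7. C6 also carries two ethyl groups. One of them is attached through C2, a methylene carbon with a methyl group on it. The other ethyl group stays on C6 on both sides of the arrow. The partner is small: N5 and N8 are joined by a double bond, and each nitrogen has one hydrogen.

Now the bookkeeping. Two bonds form: N8-H7 and C2-N5. Two bonds break: H7-O7 and C2-C6. C6-O7 rises to a double bond. N5-N8 drops to a single bond. So H7 travels from O7 to N8, and C2 travels from C6 to N5. I count round the reacting atoms: H7, O7, C6, C2, N5, N8. The transition state holds a ring of six atoms. Those two travellers are what I will follow.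

What would one expect from the structures alone? The forecaster reasoned that the alkyl shift would be the hard part. It reasoned that C2 would have to be bonded to C6 and N5 at once. The forecaster argued that the carbon-carbon bond being broken would be strong and unactivated. The forecaster thought the hydrogen transfer from oxygen to nitrogen would be much easier. H7 should therefore run ahead of the carbon shift. The forecaster expected a high barrier from the difficulty of the alkyl shift. The forecaster reasoned that the reaction should release energy, and that the transition state should not lie late. It judged that an advanced hydrogen transfer and a partial alkyl shift would put the transition state central. The forecaster argued that a zwitterion from a complete proton transfer could not survive. It concluded that the two motions would stay coupled in one stage.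

Now I follow the path from the reactant end. The level is B3LYP-D3(BJ)/def2-SVP in the gas phase and the energies are given in electronic energy, unless something else is named; a barrier is counted from the complex of the two partners. Bond orders are Wiberg bond orders in the IAO basis and charges are IAO charges.

Where is the summit? The transition state comes at 41% of the stretch of the path in which the bonds change.

How do H7 and C2 stand at that summit? At 41% of the stretch of the path in which the bonds change the electronic energy at B3LYP-D3(BJ)/def2-SVP in the gas phase is 62.6 kcal/mol above the complex of the two partners, with N8-H7 at 1.11 Å (bond order 0.66), C2-N5 at 2.40 Å (0.32), H7-O7 at 1.42 Å (0.24), C2-C6 at 2.20 Å (0.44).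

Which of the two transfers has gone further there? At the transition state, C2-N5 is less advanced than H7-O7.

Next I want the height of that summit. The climb comes out as a barrier of 62.6 kcal/mol in electronic energy above the complex of the two partners at B3LYP-D3(BJ)/def2-SVP in the gas phase. Beside it stands a barrier of 74.8 kcal/mol in electronic energy above the complex of the two partners at ωB97M-V/def2-TZVP//B3LYP-D3(BJ)/def2-SVP in the gas phase. The blind forecast of 58.0 kcal/mol for the barrier in electronic energy above the complex of the two partners at B3LYP-D3(BJ)/def2-SVP in the gas phase was 4.6 kcal/mol too low.

Now the sequence. I set the loss of the oxygen-hydrogen bond beside the making of the carbon-nitrogen bond. H7-O7 reaches half of its change at 34% of the stretch of the path in which the bonds change, and C2-N5 reaches half of its change at 54% of that stretch. The blind forecast that H7-O7 would change before C2-N5 along the path holds: along the path H7-O7 changes before C2-N5.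

For the place of the summit on the path, the forecast that the transition state would be central holds: judged by how far the bond changes have come, the transition state is central.

How many stages are there? The forecast that the path would run in one stage holds: the path runs in one stage.

I turn to the far edge of the stretch, and I watch C2 and H7 there. At 100% of the stretch of the path in which the bonds change the electronic energy at B3LYP-D3(BJ)/def2-SVP in the gas phase is 21.7 kcal/mol above the complex of the two partners, with N8-H7 at 1.02 Å (bond order 0.86), C2-N5 at 1.65 Å (0.91), H7-O7 at 1.78 Å (0.06), C2-C6 at 2.68 Å (0.02). The point at 100% of that stretch is not the path's end: its energy stands 27.0 kcal/mol above the minimum at the product end of the path. The calculation gives a reaction energy of -5.3 kcal/mol in electronic energy between the minima at the two ends of the path at B3LYP-D3(BJ)/def2-SVP in the gas phase.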